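`[Pd+:6](<-[OH:1][B-:2]1([c:4]2ccc(F)cc2)OCCO1)(<-[P:3](c1ccccc1)(c1ccccc1)c1ccccc1)[c:5]1n(C)c2c(n1)n(c(nc2=O)N)C`

Look first at what sits next to the metal: Pd6 carries the ring carbon C5 of a fused bicyclic heterocycle with two methyl groups, an amino group and a carbonyl group, a phosphine through P3, and the hydroxyl oxygen O1 of a boronate. Here is the step: `[Pd+:6](<-[OH:1][B-:2]1([c:4]2ccc(F)cc2)OCCO1)(<-[P:3](c1ccccc1)(c1ccccc1)c1ccccc1)[c:5]1n(C)c2c(n1)n(c(nc2=O)N)C>>[Pd:6](<-[OH:1][B:2]1OCCO1)([c:5]1nc2n(C)c(nc(=O)c2n1C)N)(<-[P:3](c1ccccc1)(c1ccccc1)c1ccccc1)[c:4]1ccc(F)cc1`. What sits on boron? B2 holds O1, the two oxygens of a glycol ring and the ipso carbon C4 of a para-fluorophenyl group. What happens to that aryl group? The step is an aryl transfer from boron to palladium (a transmetalation). The phosphine is triphenylphosphine, bound through P3. The drawing leaves it out, but C4 bridges B2 and Pd6 from the start. The bond Pd6-C4 is completed, and C4-B2 is lost. Where do the figures below come from? A neural network potential named OrbMol v2 yielded structures and energies.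

Before any number existed, the forecaster read Pd6 as a cationic centre with an open site opposite P3, into which C4 already leaned. The forecaster saw a ready-made small ring of Pd6, O1, B2 and C4, and reasoned that the aryl group had only to slide across while its pi face gave way to a sigma bond. The charges seemed to help, with an electron-rich borate and a weakened bond to C4 on one side and an electrophilic metal on the other, tempered somewhat by the donors C5 and P3. The para fluorine was judged to cost little, and the existing contact promised a modest barrier. At the saddle point the forecaster pictured an early-to-middle, aryl-bridged structure, with the new bond already well advanced and the old one stretched only moderately. The end was pictured as a neutral boron ester held weakly through O1 on a neutral diorganopalladium, and the loss of charge separation counted as a strong gain, offset in part by a poorer donor at O1 and the aryl opposite the phosphine. The forecaster committed to a clearly exothermic step.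

What does the energy scale count? Gas-phase electronic energy is meant, counted from the first minimum. The calculation shows a saddle point 8.7 kcal/mol above the start. A single starting conformer underlies the barrier. The guess for the barrier, 9.0 kcal/mol, was 0.3 kcal/mol too high. The same saddle point demands 13.7 kcal/mol for the reverse step. How does the end compare with the start? The end lies 5.0 kcal/mol below the start. The forecast of -18.0 kcal/mol for end minus start proved 13.0 kcal/mol too low. The potential was built to copy ωB97M-V with def2-TZVPD.

Now turn from energies to distances. How far has the aryl group travelled? Pd6-C4 is 2.31 Å at the outset, 2.14 Å at the top and 2.04 Å at the finish. The guess for the forming bond at the saddle point, 2.20 Å, turned out 0.06 Å too long. And the bond to boron? At the outset C4-B2 is 1.64 Å, at the top 1.96 Å. The guess for the breaking bond at the saddle point, 1.85 Å, was 0.11 Å too short. What of the boron centre itself? At the top the total of the angles between the oxygens at B2 comes to 341°; it is 325° at the outset and 360° at the finish. How are the groups arranged around the metal? At the top C4 stands opposite P3, and O1 opposite C5. At the outset the angle C4-Pd6-O1 is 70°, at the top 79°, at the finish 90°. What about the groups that stay on the metal? The angle C5-Pd6-O1 runs from 171° at the outset to 170° at the top and to 174° at the finish. Pd6-O1 is 2.12 Å at the outset and 2.15 Å at the top. At the top Pd6-C5 is 1.96 Å; it is 1.96 Å at the outset and 1.95 Å at the finish. Just this step of the cycle was calculated.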